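`CC[N:6]=[N+:4]=[N-:9].c1ccc(C[C:5]#[CH:1])nc1`

Two bonds have to be made, N6-C1 and N9-C5, and no bond is drawn as breaking outright: `CC[N:6]=[N+:4]=[N-:9].c1ccc(C[C:5]#[CH:1])nc1>>CC[n:6]1[n:4][n:9][c:5](Cc2ccccn2)[cH:1]1`. Reading the structures: N6 is the azide nitrogen that carries the ethyl group, N4 is the central nitrogen with the formal plus charge, and N9 is the terminal nitrogen with the formal minus charge. In the other molecule, C1 is the terminal alkyne carbon with its hydrogen, and C5 is the inner alkyne carbon, joined through a methylene to the pyridine ring. C1-C5 is drawn triple on the left and stands in the new ring on the right. N4-N9 goes from the azide chain into that same ring. Both ends of the azide pick up a carbon, so a ring closes through N6, N4, N9, C5 and C1. C1 keeps its hydrogen and ends up between N6 and C5.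

As drawn, from left to right, this step is a 1,3-dipolar cycloaddition of an azide to an alkyne.

Now, for this one saddle point, what do I mean by "the barrier"? How high is it under one stated convention? What do other levels make of the same structures, and how far does each move from the level that built them? Does a surrounding continuum shift it? Where does the step end up?

Convention for these notes: energies are given in electronic energy at ωB97M-V/def2-TZVP//B3LYP-D3(BJ)/def2-SVP in the gas phase, unless something else is named, and a barrier is counted from the separated molecules. The saddle point then has a barrier of 20.1 kcal/mol in electronic energy above the separated molecules at ωB97M-V/def2-TZVP//B3LYP-D3(BJ)/def2-SVP in the gas phase.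

Next, the same structures under the other levels. Keeping the structures of the saddle point and of the minima on both sides as B3LYP-D3(BJ)/def2-SVP gave them, the barrier in electronic energy above the separated molecules in the gas phase is 14.6 kcal/mol at B3LYP-D3(BJ)/def2-SVP, 20.1 kcal/mol at M06-2X/6-311+G(d,p), 17.4 kcal/mol at PBE0-D3(BJ)/def2-TZVP, 20.1 kcal/mol at ωB97X-D/6-311+G(d,p) and 20.1 kcal/mol at ωB97M-V/def2-TZVP.

Direction of each shift, one at a time, for later me. To begin, set against B3LYP-D3(BJ)/def2-SVP, M06-2X/6-311+G(d,p)//B3LYP-D3(BJ)/def2-SVP raises the barrier, counted from the separated molecules, by 5.5 kcal/mol, both in electronic energy in the gas phase. Next, set against B3LYP-D3(BJ)/def2-SVP, PBE0-D3(BJ)/def2-TZVP//B3LYP-D3(BJ)/def2-SVP raises the barrier, counted from the separated molecules, by 2.8 kcal/mol, both in electronic energy in the gas phase. And for the third entry, set against B3LYP-D3(BJ)/def2-SVP, ωB97X-D/6-311+G(d,p)//B3LYP-D3(BJ)/def2-SVP raises the barrier, counted from the separated molecules, by 5.5 kcal/mol, both in electronic energy in the gas phase.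

Last on the barrier, four further shifts. To start, the barrier, counted from the separated molecules, rises by 1.4 kcal/mol on the way from the gas phase into a conductor-like polarizable continuum model of acetonitrile, at B3LYP-D3(BJ)/def2-SVP, in electronic energy. With the second model of that solvent, the barrier, counted from the separated molecules, moves by 0.2 kcal/mol, which counts as about the same, on the way from the gas phase into the SMD (solvation model based on density) continuum model of acetonitrile, at B3LYP-D3(BJ)/def2-SVP, in electronic energy. Changing the solvent, the barrier, counted from the separated molecules, moves by 0.9 kcal/mol, which counts as about the same, on the way from the gas phase into a conductor-like polarizable continuum model of toluene, at B3LYP-D3(BJ)/def2-SVP, in electronic energy. And with its second model, the barrier, counted from the separated molecules, moves by 0.4 kcal/mol, which counts as about the same, on the way from the gas phase into the SMD (solvation model based on density) continuum model of toluene, at B3LYP-D3(BJ)/def2-SVP, in electronic energy.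

That leaves the destination, the ring itself. The step ends with a -72.9 kcal/mol reaction energy in electronic energy between the minima at the two ends of the path at ωB97M-V/def2-TZVP//B3LYP-D3(BJ)/def2-SVP in the gas phase. It also carries a -71.7 kcal/mol reaction energy in electronic energy between the minima at the two ends of the path at B3LYP-D3(BJ)/def2-SVP in the gas phase.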